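Start with what the drawings show. One partner is `[H]/[N:7]=[C:6](\C)[N:9]=[C:2]=C`: a terminal methylene carbon is double-bonded to C2, C2 is double-bonded to N9, and N9 is singly bonded to C6. C6 carries a methyl group and a double bond to N7, which bears one hydrogen. The other partner is `N[CH:5]=O`, where C5 carries an amino group, a carbonyl oxygen and the hydrogen H5. The product is `C=[C:2](/[N:9]=[C:6](/C)[NH2:7])[C:5](N)=O`. In the product C2 keeps its methylene group and now carries the amide carbon, and N7 has become an amino nitrogen.

Reading the two sides against each other gives the list of changes. C5-C2 forms. N7-H5 forms. C5-H5 breaks. In the chain between, C6-N7 drops to a single bond, C6-N9 rises to a double bond, and C2-N9 drops to a single bond. The atoms H5, C5, C2, N9, C6 and N7 make up a ring of six at the transition state.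

What would one expect from these structures alone? The forecaster reasoned that C2 should take up a carbon partner readily and that N7 should be a good place for a hydrogen to land. It thought the bond from C5 to H5 would be strong and costly to break. It therefore expected the hydrogen to move to N7 ahead of the closure of C5 onto C2, all through a single saddle point. To the forecaster such a sequence would mean a path in two stages. The forecaster argued that the barrier should be set by breaking a strong bond ahead of the payback from the new carbon-carbon bond. It pictured a central transition state.

Now the path itself, from the reactant end. A word on conventions: what follows is electronic energy at B3LYP-D3(BJ)/def2-SVP in the gas phase wherever nothing else is named, with each barrier counted from the complex of the two partners. Also, by bond order is meant the Wiberg bond order in the IAO basis, by charge the IAO charge.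

The thing to look at near the start of the stretch is where H5 stands between C5 and N7, and how far apart C5 and C2 are. The calculation gives this position: 24% into the stretch of the path in which the bonds change, the electronic energy at B3LYP-D3(BJ)/def2-SVP in the gas phase stands at 24.7 kcal/mol above the complex of the two partners; C5-C2 is 2.46 Å long (bond order 0.04), N7-H5 is 1.73 Å long (0.09), C5-H5 is 1.10 Å long (0.79).

How high is the top? The calculation gives a barrier of 36.9 kcal/mol in electronic energy above the complex of the two partners at B3LYP-D3(BJ)/def2-SVP in the gas phase. Beside it stands a barrier of 41.2 kcal/mol in electronic energy above the complex of the two partners at ωB97M-V/def2-TZVP//B3LYP-D3(BJ)/def2-SVP in the gas phase. On the height, the blind forecast of 36.0 kcal/mol for the barrier in electronic energy above the complex of the two partners at B3LYP-D3(BJ)/def2-SVP in the gas phase came out 0.9 kcal/mol too low, which counts as a hit.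

Where on the path does the top sit? According to the calculation, the transition state lies at 49% of the stretch of the path in which the bonds change. On its character, the blind forecast that the transition state would be central does not hold: judged by how far the bond changes have come, the transition state is early.

Past the top, the question is which atom holds H5 and what remains to be done between C5 and C2. In the calculation, 74% into the stretch of the path in which the bonds change, the electronic energy at B3LYP-D3(BJ)/def2-SVP in the gas phase stands at 9.3 kcal/mol above the complex of the two partners; C5-C2 is 2.02 Å long (bond order 0.64), N7-H5 is 1.03 Å long (0.83), C5-H5 is 1.91 Å long (0.05).

Do the three bonds change one by one? For the carbon-carbon bond the calculation finds that C5-C2 is half changed at 59% of the stretch of the path in which the bonds change. For the two bonds to H5, N7-H5 is half changed at 50% of that stretch, and C5-H5 is half changed at 49% of that stretch. On the sequence: the blind forecast that N7-H5 would change before C5-C2 along the path has the numbers leaning its way: they put N7-H5 ahead, though not by enough on every measure for a firm call. On the shape of the path: the forecast that the path would run in two stages does not hold: along the path the bonds change in one stage.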